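The structures as drawn are `[CH:3]#[N+:9][NH-:4].CC[C:6](C)=[S:7]>>CC[C@:6]1(C)[NH:4][N:9]=[CH:3][S:7]1`. Of the two molecules on the left, one has C6 carrying a methyl group and an ethyl group, with a double bond from C6 to S7. In the other, C3 carries a single hydrogen and a triple bond to N9, which bears the formal positive charge, while N4 carries a single hydrogen and the formal negative charge. On the right, these five atoms make up one ring: C6 is bonded to S7 and N4, C3 is bonded to S7 and N9, and N4 and N9 are linked to each other. The step drawn here, read from left to right, is a 1,3-dipolar cycloaddition of a nitrile imine to a thiocarbonyl group. Partner A is `[CH:3]#[N+:9][NH-:4]`, which bears C3, N4 and N9, and partner B is `CC[C:6](C)=[S:7]`, which bears C6 and S7.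

Two bonds form, C3-S7 and N4-C6. S7-C6 drops to a single bond, and C3-N9 drops from a triple to a double bond. The drawing leaves several questions open. How far have the two new bonds come at the transition state, and does either stand ahead of the other? Which partner gives up electrons, and what does it cost to bend each partner into shape?

At the transition state the reacting atoms form a ring of five atoms. The optimised structure has a single imaginary frequency of 197i cm-1 and 2.65 Å for C3-S7 and 2.50 Å for N4-C6 at the transition state. The path ends with C3-S7 at 1.78 Å at the product end of the path and N4-C6 at 1.48 Å. For the progress of each bond, by bond order is meant the Wiberg bond order in the IAO basis, by charge the IAO charge, at B3LYP-D3(BJ)/def2-SVP. The bond order of C3-S7 at the transition state, 0.19, and that of N4-C6, 0.17, are about the same. What of the bonds already present in the partners? The calculation has a bond order of 2.21 for C3-N9 at the transition state, a bond order of 1.67 for S7-C6 and a bond order of 1.48 for N9-N4. The two forming bonds have made 16% of their change in bond order on average, and at the transition state, C3-S7 and N4-C6 are about equally far along. This is an early transition state, and the path runs in one stage.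

Which way does charge move between the partners? Partner A has given up 0.09 e of charge at the transition state, and partner B has taken up 0.09 e of charge at the transition state. For the energies, the level is ωB97M-V/def2-TZVP//B3LYP-D3(BJ)/def2-SVP in the gas phase and the energies are given in electronic energy, unless something else is named; a barrier is counted from the complex of the two partners. What, then, is the price of distortion? The electronic distortion energy of partner B at B3LYP-D3(BJ)/def2-SVP in the gas phase, 2.1 kcal/mol, is smaller than that of partner A, 5.1 kcal/mol. Against these costs stands an electronic interaction energy of -11.3 kcal/mol between the two distorted partners at the transition state at B3LYP-D3(BJ)/def2-SVP in the gas phase.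

How high is the barrier? The calculation arrives at a barrier in electronic energy above the complex of the two partners at ωB97M-V/def2-TZVP//B3LYP-D3(BJ)/def2-SVP in the gas phase that comes to 3.3 kcal/mol. And where does the step end? The computed path carries a reaction energy in electronic energy between the minima at the two ends of the path at ωB97M-V/def2-TZVP//B3LYP-D3(BJ)/def2-SVP in the gas phase that comes to -62.6 kcal/mol.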